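`COc1ccc([C:9](=[O:8])[Si:3](C)(C)C)cc1`

Look at the carbonyl carbon C9 and list what it carries: O8 by a double bond, the silicon atom Si3, and a benzene ring. What sits on the silicon? Three methyl groups, with C9 as its fourth neighbour. The ring has a methoxy group in the para position to C9. Written with its labels, the step runs `COc1ccc([C:9](=[O:8])[Si:3](C)(C)C)cc1>>COc1ccc([C:9][O:8][Si:3](C)(C)C)cc1`. The step drawn here, read from left to right, is a 1,2-shift of silicon from carbon to oxygen in an acylsilane.

Take the reactant, `COc1ccc([C:9](=[O:8])[Si:3](C)(C)C)cc1`, atom by atom. It is one neutral molecule with no formal charge anywhere. C9 has three neighbours: O8, Si3 and a ring carbon. O8 has C9 as its one neighbour and carries no group of its own. Si3 has four neighbours, all of them carbon atoms. Both Si3 and O8 are bonded to C9 here, and they are not bonded to each other.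

Which bonds change? Si3-C9 breaks. Si3-O8 forms. C9-O8 drops to a single bond. The step is drawn as one molecule going to one molecule: nothing joins and nothing leaves.

What is new in the product, `COc1ccc([C:9][O:8][Si:3](C)(C)C)cc1`? The new bond is the silicon-oxygen bond, and O8 now bears two neighbours, C9 and Si3. C9 now bears two neighbours as well, O8 and the ring carbon, and it is drawn with no hydrogen and no charge. And what stays as drawn? The benzene ring, its methoxy group and the three methyl groups on Si3 stand in both structures.

Barriers from the reactant at its lowest located minimum, in electronic energy, in the gas phase, on geometries optimised at B3LYP-D3(BJ)/def2-SVP. 32.1 kcal/mol at B3LYP/def2-SVP, 34.1 kcal/mol at B3LYP-D3(BJ)/def2-SVP: this step's barrier moves by +2.0 kcal/mol between the two. Of its class 43 steps are computed alike: for them that move has a median of +1.4 kcal/mol, and eight of ten lie between +0.5 kcal/mol and +2.1 kcal/mol: this step lies inside that span. For a next step of this class computed alike: add the class's median to the barrier at B3LYP/def2-SVP and allow for 0.9 kcal/mol: in eight of ten or more of these steps the sum lay that near the barrier at B3LYP-D3(BJ)/def2-SVP. This step's own sum, 33.5 kcal/mol, misses its barrier at B3LYP-D3(BJ)/def2-SVP by 0.6 kcal/mol: within the allowance; with nothing added the two barriers lie 2.0 kcal/mol apart; this step is itself among the 43 steps counted.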